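The bonds that have to form in `C[C:3](Cl)=[C:7]=O.FC(F)(F)C=[C:4]=[O:1]>>C[C@@:3]1(Cl)[C:7](=O)[O:1]/[C:4]1=C\C(F)(F)F` are C3-C4 and C7-O1. The step drawn here, read from left to right, is a [2+2] cycloaddition of two ketenes to a 4-alkylidene beta-lactone (the diketene type). The left-hand partner, `C[C:3](Cl)=[C:7]=O`, is a ketene whose terminal carbon C3 carries a methyl group and a chlorine atom. C3 is doubly bonded to the central ketene carbon C7, and C7 is doubly bonded to its own oxygen. The right-hand partner, `[O:1]=[C:4]=CC(F)(F)F`, is also a ketene. Its reacting atoms are the central carbon C4 and the oxygen O1 on it. The other end of this ketene, the carbon doubly bonded to C4, carries one hydrogen and a trifluoromethyl group. The trifluoromethyl group therefore sits one carbon away from C4, whereas the methyl group and the chlorine atom sit directly on C3.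

The two ketenes take part through different double bonds. The left-hand ketene uses its carbon-carbon double bond, and the right-hand ketene uses its carbon-oxygen double bond. C3-C7 drops to a single bond. C4-O1 drops to a single bond. C3 and C7 stay linked in the product, and C4 and O1 stay linked too. Two double bonds remain as drawn: the one from C7 to its own oxygen, and the one from C4 to the carbon bearing the trifluoromethyl group.

The product, `C[C@@:3]1(Cl)[C:7](=O)[O:1]/[C:4]1=C\C(F)(F)F`, holds a four-membered ring. Going round that ring, C3 is bonded to C7, C7 to O1, O1 to C4, and C4 back to C3. C3 now has four different neighbours: the methyl group, the chlorine atom, C4 and C7. It is drawn with one definite configuration. C7 has become the carbonyl carbon of the lactone, bonded to the ring oxygen O1. C4 stands between C3 and O1 and carries the exocyclic double bond, with the trifluoromethyl group on the outer carbon of that double bond.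

The path leads from the saddle point to this product at one end and to the complex of the two ketenes at the other. How far have C3-C4 and C7-O1 come at the saddle point, and where does this step stand among others of its class? At B3LYP-D3(BJ)/def2-SVP in the gas phase: electronic energies, counted from the complex of the two partners; a bond's progress is the share made of its change in Wiberg bond order between the path's two ends. 18.4 kcal/mol up to the saddle point, -26.1 kcal/mol from end to end of the path. The saddle point has C3-C4 at 1.76 Å (bond order 0.59) and C7-O1 at 2.51 Å (bond order 0.10). There the two forming bonds have come 35% of their way on the mean; in its class, 251 steps computed alike, the median is 33% and eight of ten lie between 26% and 44%: this step lies inside that span. Up to a reaction energy of -30.8 kcal/mol, their median, these steps make up the more downhill half, with saddle points at a median of 28%; the other half at 39%: in this class the bonds have come less far at the saddle points of the more downhill steps; this step is of the less downhill half. Beside two other classes computed alike, from the most downhill on, each with its median reaction energy and the median of how far the bonds have come at its saddle points: 405 steps of the kind a 1,3-dipolar cycloaddition of a sulfine (a thiocarbonyl oxide) to an alkyne: -57.5 kcal/mol, 30%; this step's own class, 251 steps: -30.8 kcal/mol, 33%; 284 steps of the kind a four-electron ring opening of a 1-azetine: -6.2 kcal/mol, 46%. Over the steps of this step's class the bond in C3-C4's place is the further along at the saddle point in 97 of every 100, the one in C7-O1's place in 0; in 3 the two are level or no call can be made; in this step C3-C4 is the further along. Within 11 points of the median of this step's class: there lie eight of ten or more of its steps, and so much a next step of the class has to allow for; less far the more downhill that next step is. At the more reliable ωB97M-V/def2-TZVP the median reaction energy for the 1,3-dipolar cycloaddition of a sulfine to an alkyne would be about -50 kcal/mol in place of -57.5 kcal/mol.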